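Start with the drawing, the one thing open to inspection before any calculation: `CC(C)([N+](=O)[O-])[C:9]#[CH:6].C[S:7][OH:4]>>CC(C)([N+](=O)[O-])/[CH:9]=[CH:6]/[S@@:7](C)=[O:4]`. C6 is the end carbon of the alkyne and carries one hydrogen. C9 is the inner carbon of that triple bond, and its neighbour outside the triple bond is a carbon that bears no hydrogen and holds two methyl groups. The other reactant is `C[S:7][OH:4]`, with a methyl group on S7, O4 on S7 and H4 on O4.

What must happen can be read from the two sides of the arrow, and it is the same for all four members. Two bonds form, C6-S7 and C9-H4, and one breaks, O4-H4. C9-C6 is drawn triple in the alkyne and double in the product, and O4-S7 goes from single to double. In the product, `C[S@@:7](=[O:4])/[CH:6]=[CH:9]/C(C)(C)[N+](=O)[O-]`, the sulfur sits on C6, O4 stays attached to the sulfur, and the former H4 sits on C9.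

What differs? One group only, the third substituent on the carbon next to C9. Its attached atom stands two bonds from C9 and three from C6, and it touches none of the reacting atoms. In the nitro member that group is joined through a nitrogen with a formal positive charge, and one of its oxygens has a formal negative charge. In `C#CC(C)(C)c1c(F)c(F)c(F)c(F)c1F`, the pentafluorophenyl member, it is a six-membered carbon ring with fluorine on each of the five free positions. In `C#CC(C)(C)CC` and `C#CC(C)(C)CCC`, the ethyl and propyl members, it is an open carbon chain, of two and of three carbons. The drawing thus sorts the four into three kinds: a group joined through nitrogen, a fluorinated ring, and two plain chains one methylene unit apart.

A drawing carries no energies, and the first thing to ask for is the height of each barrier. Do the two chains, for instance, separate at all? Before any energy enters, its terms need fixing: the level is ωB97M-V/def2-TZVP//B3LYP-D3(BJ)/def2-SVP in the gas phase and the energies are given in electronic energy, unless something else is named; a barrier is counted from the separated molecules. The calculation places the members in rising order of the barrier in electronic energy above the separated molecules at ωB97M-V/def2-TZVP//B3LYP-D3(BJ)/def2-SVP in the gas phase: the nitro member, 10.6 kcal/mol; the pentafluorophenyl member, 13.1 kcal/mol; the ethyl member, 15.3 kcal/mol, and the propyl member, 15.3 kcal/mol, about the same. The four members span a range of 4.7 kcal/mol between the lowest and the highest value of the barrier in electronic energy above the separated molecules at ωB97M-V/def2-TZVP//B3LYP-D3(BJ)/def2-SVP in the gas phase in the series.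

A ranking alone names no companion quantity. Which other quantity changes from member to member along with the barrier? The honest course is to take one at a time, beginning at the transition state, where bond orders and charges need a definition of their own: the charges are IAO charges and the bond orders are of Wiberg's kind, in the IAO basis, at B3LYP-D3(BJ)/def2-SVP.

Three bonds are drawn as changing, and each needs its own answer. What has the incoming hydrogen done by the saddle point? The members stand in rising order of the share of its change in bond order that C9-H4 has made at the transition state: the nitro member, 28%; the pentafluorophenyl member, 36%, and the ethyl member, 38%, and the propyl member, 39%, about the same. And the bond that breaks? Here the calculation has the members in rising order of the share of its change in bond order that O4-H4 has made at the transition state: the nitro member, 29%; the pentafluorophenyl member, 37%, and the ethyl member, 39%, and the propyl member, 39%, about the same.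

That leaves C6-S7, the bond between carbon and sulfur. C6-S7 stands at 48% of its change in bond order at the transition state of the nitro member, and C6-S7 stands at 47% of its change in bond order at the transition state of the pentafluorophenyl member. For the two chains, C6-S7 stands at 46% of its change in bond order at the transition state of the ethyl member, and C6-S7 stands at 46% of its change in bond order at the transition state of the propyl member.

Shares on separate bonds still leave open how the bonds stand against one another inside a single member. Take the nitro member. At the transition state of the nitro member, C9-H4 is less advanced than C6-S7, and C6-S7 is further along than O4-H4 at the transition state of the nitro member. As for the two bonds at H4, O4-H4 and C9-H4 are about equally far along at the transition state of the nitro member.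

Is that last answer particular to one member? The same two bonds have to be checked in each of the others. O4-H4 and C9-H4 are about equally far along at the transition state of the pentafluorophenyl member. O4-H4 and C9-H4 are about equally far along at the transition state of the ethyl member, and at the transition state of the propyl member, O4-H4 and C9-H4 are about equally far along.

Where on the path does each saddle point lie? The transition state of the nitro member is early. Of the remaining three, the transition state of the pentafluorophenyl member is central, the transition state of the ethyl member is central, and the transition state of the propyl member is central.

Charges are the next thing a sceptic can ask for, and the contrast here lies between the members, at the two carbons of the alkyne. The calculation has C9 with a charge of -0.20 e at the transition state of the nitro member beside C6 with a charge of -0.20 e. Next stands C9 with a charge of -0.18 e at the transition state of the pentafluorophenyl member, beside C6 with a charge of -0.22 e. The two-carbon chain comes with C9 with a charge of -0.17 e at the transition state of the ethyl member and C6 with a charge of -0.23 e. With the three-carbon chain there stand C9 with a charge of -0.17 e at the transition state of the propyl member and C6 with a charge of -0.23 e.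

One quantity remains, and it lies outside the saddle point altogether: the energy between the two sides of the arrow, each taken as separate molecules. The computed values run in rising order of the reaction energy in electronic energy between the separate, relaxed molecules of the two sides at ωB97M-V/def2-TZVP//B3LYP-D3(BJ)/def2-SVP in the gas phase: the nitro member, -33.9 kcal/mol; the pentafluorophenyl member, -32.2 kcal/mol; the propyl member, -30.9 kcal/mol, and the ethyl member, -30.8 kcal/mol, about the same. Does the reaction energy go along with the barrier here?

Among the four members, in every pair that differs in both, the lower barrier in electronic energy above the separated molecules at ωB97M-V/def2-TZVP//B3LYP-D3(BJ)/def2-SVP in the gas phase goes with the lower reaction energy between the separate, relaxed molecules of the two sides.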